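`C[N:8]=[N+:1]=[N-:6].CC(C)N(C)[C:3]#[N:5]`

Look first at what hangs on the atoms that react. The azide is a row of three nitrogens, N8, N1 and N6. A methyl group sits on N8, while N1 and N6 carry no group at all; N1 has the formal positive charge and N6 the formal negative one. In the other partner, C3 is bound to an amino nitrogen that bears a methyl group and an isopropyl group. N5, the other end of the cyano group, carries nothing.

Written out, the reaction is `C[N:8]=[N+:1]=[N-:6].CC(C)N(C)[C:3]#[N:5]>>CC(C)N(C)[c:3]1[n:8](C)[n:1][n:6][n:5]1`.

The step drawn here, read from left to right, is a 1,3-dipolar cycloaddition of an organic azide to a cyano group.

The drawing tells us which bonds have to form. N8-C3 joins the nitrogen with the methyl group to the carbon with the amino group. N6-N5 joins the two nitrogens that carry no group. Both ends of the azide row take a new bond, N1 in the middle takes none, and both atoms of the cyano group take one each. Follow the atoms around and the new ring runs C3, N8, N1, N6, N5 and back to C3.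

The product has a ring of five atoms, one carbon and four nitrogens. Its methyl group stands on a ring nitrogen next to the carbon that keeps the amino group.

What a chemist planning this wants from the calculation is plain: where the transition state lies, how high the barrier is, and how much energy the step gives back.

For the numbers that come, energies are given in electronic energy at B3LYP-D3(BJ)/def2-SVP in the gas phase and a barrier is counted from the complex of the two partners, unless something else is named. For the bonds, the bond orders are of Wiberg's kind, in the IAO basis. The path runs in one stage.

The pairs to watch on the way are N8 with C3 and N6 with N5, and the point at 25% of the stretch of the path in which the bonds change has an electronic energy at B3LYP-D3(BJ)/def2-SVP in the gas phase of 27.0 kcal/mol above the complex of the two partners, with 2.10 Å for N8-C3 (bond order 0.23), 2.27 Å for N6-N5 (0.18).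

Where does the transition state lie? 39% of the stretch of the path in which the bonds change lies before the transition state.

How far have the bonds come by then? Judged by how far the bond changes have come at the transition state, 29% on average (under 40% early, over 60% late), the transition state is early; the per cent of the stretch says where it lies on the way, which is another measure.

How high is the barrier? The calculation gives a barrier of 29.2 kcal/mol at B3LYP-D3(BJ)/def2-SVP in the gas phase, in electronic energy, above the complex of the two partners. Beside it stands a barrier of 31.4 kcal/mol at ωB97M-V/def2-TZVP//B3LYP-D3(BJ)/def2-SVP in the gas phase, in electronic energy, above the complex of the two partners.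

On the other side of the barrier, the same two pairs, N8 with C3 and N6 with N5, are again the ones to read, and the point at 98% of the stretch of the path in which the bonds change has an electronic energy at B3LYP-D3(BJ)/def2-SVP in the gas phase of 16.7 kcal/mol below the complex of the two partners, with 1.40 Å for N8-C3 (bond order 1.15), 1.43 Å for N6-N5 (1.19).

From the point at 98% of that stretch the energy has 8.2 kcal/mol yet to fall to the minimum at the product end of the path.

The step has a reaction energy of -24.9 kcal/mol at B3LYP-D3(BJ)/def2-SVP in the gas phase, in electronic energy, between the minima at the two ends of the path.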